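`COC(=O)[C:6]1=[C:1](C)[CH2:4][S@@:8](=O)[O:7][CH2:2]1>>COC(=O)[C:6]([C:1](C)=[CH2:4])=[CH2:2].O=[S:8]=[O:7]`

`CC(C)O[C:6]1=[C:1](C)[CH2:4][S@:8](=O)[O:7][CH2:2]1>>CC(C)O[C:6]([C:1](C)=[CH2:4])=[CH2:2].O=[S:8]=[O:7]`

As drawn, from left to right, either reaction is a retro-hetero-Diels-Alder loss of sulfur dioxide from a sultine to a diene.

Same in both: a six-membered ring runs through C6, C1, C4, S8, O7 and C2, and a bond from C2 back to C6 closes it. C1 and C6 share the ring's double bond, and C1 carries a methyl group. C4 and C2 are methylene carbons. S8 is bonded to C4 and O7 and carries one further oxygen outside the ring, doubly bonded. O7 links S8 to C2.

The bond changes are also shared. C4-S8 and C2-O7 break, which splits the ring into two fragments, and no new bond joins atoms that were apart. C4-C1 rises to a double bond, C6-C2 rises to a double bond, O7-S8 rises to a double bond, and C1-C6 drops to a single bond.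

The one changed group sits on C6. The methoxycarbonyl member has it attached through the carbonyl carbon, the isopropoxy member through oxygen. C6 keeps both its ring bonds, and its neighbour C2 is one end of a breaking bond.

Products: the methoxycarbonyl member gives the diene `[CH2:4]=[C:1](C)[C:6](=[CH2:2])C(=O)OC`, the isopropoxy member the diene `[CH2:4]=[C:1](C)[C:6](=[CH2:2])OC(C)C`, each with the chain C4, C1, C6, C2. Each also gives sulfur dioxide, `O=S=O`.

Two barriers that lie 1.0 kcal/mol or less apart count as too close to call; the barriers are given in electronic energy, all of them at B3LYP-D3(BJ)/def2-SVP; no structure is optimised anew in the solvent model: the geometries are the gas-phase ones; either member's barrier starts from the reactant at its lowest located minimum.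

The methoxycarbonyl member comes to a barrier of 17.4 kcal/mol in the gas phase, the isopropoxy member to one of 17.6 kcal/mol: 0.2 kcal/mol apart, and so too close to call.

The barriers in a conductor-like polarizable continuum model of acetonitrile are 18.6 kcal/mol for the methoxycarbonyl member and 17.3 kcal/mol for the isopropoxy member: the isopropoxy member has the lower barrier, by 1.3 kcal/mol.

From the gas phase to the conductor-like model of acetonitrile the methoxycarbonyl member's barrier moves by +1.2 kcal/mol and the isopropoxy member's by -0.3 kcal/mol; with its sign, as the isopropoxy member's barrier less the methoxycarbonyl member's, the gap reads +0.2 kcal/mol and then -1.3 kcal/mol: a move of 1.5 kcal/mol.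

Over 289 counted pairs, made of 249 reactions of this class, a barrier's move has a median size of 0.5 kcal/mol, a gap's move one of 0.4 kcal/mol, and eight of ten gaps move by no more than 0.9 kcal/mol; 148 of the pairs have a gap that is called in the gas phase: in the conductor-like model of acetonitrile the order is kept in 124 of these, turned round in none and too close to call in 24; this pair is among those counted.

As for a further pair of this class, the gap in the gas phase carries over to the conductor-like model of acetonitrile as it is, within 0.9 kcal/mol in eight cases of ten; a single barrier moves further, though by less than twice as much: 0.5 kcal/mol in the median against 0.4 kcal/mol; how true the continuum model is lies outside these numbers.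

Worked on this pair: a move of 1.5 kcal/mol, beyond the allowance of 0.9 kcal/mol; the order of the two is too close to call in the gas phase and called in the conductor-like model of acetonitrile, with the isopropoxy member the lower.

How often such an estimate holds was counted on some computed cases of the class; for further cases it may hold less often.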